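The bonds to be made and broken carry the labels of this reaction: `CC(C)(c1ccc(Cl)cc1)[C:7]#[CH:8].C[S:4][OH:5]>>CC(C)(c1ccc(Cl)cc1)/[CH:7]=[CH:8]/[S@:4](C)=[O:5]`. C7-H5 and C8-S4 are new on the product side, and O5-H5 is gone.

As drawn, from left to right, this step is a syn addition of a sulfenic acid to an alkyne over five centres, giving the vinyl sulfoxide.

What are the two molecules on the left? `[CH:8]#[C:7]C(C)(C)c1ccc(Cl)cc1` is a terminal alkyne: C7 and C8 share a triple bond, C8 carries one hydrogen, and C7 carries a carbon that bears two methyl groups and a para-chlorophenyl ring. `C[S:4][OH:5]` is the sulfenic acid: S4 carries a methyl group and O5, and O5 carries H5.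

What stands on the right? `C[S@:4](=[O:5])/[CH:8]=[CH:7]/C(C)(C)c1ccc(Cl)cc1` is a single molecule that holds every atom of both partners. C7 and C8 share a double bond there. C7 carries the former H5 and the carbon with the two methyl groups and the ring, while C8 carries its own hydrogen and S4. S4 is bonded to its methyl group, to C8 and to O5, and the sulfur-oxygen bond is drawn double.

Which atom goes to which end of the alkyne? H5 passes from O5 to C7, the internal alkyne carbon, and S4 bonds to C8, the terminal one.

How is the product drawn in space? S4 and the carbon attached to C7 stand on opposite sides of the double bond, and S4 is drawn with one defined configuration.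

Each reaction energy is taken between the separate, relaxed molecules of the two sides; all energies are electronic energies in the gas phase; both levels are run on one set of geometries, from B3LYP-D3(BJ)/def2-SVP. From B3LYP-D3(BJ)/def2-SVP to ωB97M-V/def2-TZVP this step's reaction energy goes from -26.3 kcal/mol to -31.0 kcal/mol; the shift is -4.7 kcal/mol. Over 289 counted steps of this class, the same change of level shifts the reaction energy by -4.4 kcal/mol in the median, by -5.1 kcal/mol to -2.8 kcal/mol in eight of ten; this step, one of those counted, lies inside that span. As to a further step of the class, take 4.4 kcal/mol off its reaction energy at B3LYP-D3(BJ)/def2-SVP to estimate the one at ωB97M-V/def2-TZVP, with a margin of 1.6 kcal/mol, that span's farthest reach from its median; that margin is on the change of level alone. Applied to this step, the rule turns -26.3 kcal/mol into -30.7 kcal/mol (less 4.4 kcal/mol); the value computed at ωB97M-V/def2-TZVP is -31.0 kcal/mol; 0.3 kcal/mol apart, inside the margin.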